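In `[cH:6]1[cH:7][n:11][n:5][cH:9][n:8]1.COC(=O)[CH:3]=[CH2:2]>>COC(=O)[C@@H:3]1[C@H:9]2[N:5]=[N:11][C@H:7]([CH:6]=[N:8]2)[CH2:2]1`, the ester group sits on C3 and C2 is the methylene end of the alkene `[CH2:2]=[CH:3]C(=O)OC`. The other partner, `[cH:6]1[cH:7][n:11][n:5][cH:9][n:8]1`, is a six-membered ring with three nitrogens. N5 and N11 stand side by side, and C9 separates N8 from N5. C6, C7 and C9 each carry one hydrogen. C7 has C6 and N11 as its ring neighbours, while C9 lies between N5 and N8, so two nitrogens flank it. C7 and C9 stand opposite each other in the ring, with N11 and N5 on one side and C6 and N8 on the other. The alkene adds across these two opposite carbons. Two bonds form in the same step: C7-C2 joins the methylene end to the ring carbon next to C6, and C9-C3 joins the carbon that bears the ester group to the ring carbon between the two nitrogens. No bond breaks; each remaining change is a change of bond order. In `COC(=O)[C@H:3]1[CH2:2][C@H:7]2[CH:6]=[N:8][C@@H:9]1[N:5]=[N:11]2`, C7 and C9 are bridgeheads, and each keeps its hydrogen. Three two-atom bridges link them: N11-N5 as a nitrogen-nitrogen double bond, C6-N8 as a carbon-nitrogen double bond, and C2-C3 as the saturated bridge with the ester group on C3. The step ends at this bridged adduct, with N5 and N11 still in place. In the transition state between the two ends, the ester carbonyl group is s-cis to the reacting C2-C3 double bond. No structure was relaxed in a solvent: each number there rests on single points at the gas-phase geometries and is set against the gas phase; energies are electronic, at B3LYP-D3(BJ)/def2-SVP, the barrier counted from the complex of the two partners; 0.5 kcal/mol or less counts as about the same. For the addition across C7 and C9, the calculation gives a barrier of 21.3 kcal/mol in the gas phase. Acetonitrile lowers the barrier by 1.0 kcal/mol in the conductor-like model and lowers it by 0.2 kcal/mol in SMD: the second counts as about the same as in the gas phase. Toluene lowers the barrier by 0.5 kcal/mol in the conductor-like model and raises it by 0.7 kcal/mol in SMD: the first counts as about the same as in the gas phase. In the conductor-like model the barrier comes out about the same in acetonitrile and in toluene: 0.5 kcal/mol apart. Charges are IAO charges. The labelled atoms are C2 and C3 of the alkene and C6, C7, N11, N5, C9 and N8, all six atoms of the ring; at them C7-C2 and C9-C3 form, C2-C3, C7-N11, N5-C9, C6-C7 and C9-N8 drop to a single bond, and N11-N5 and C6-N8 rise to a double bond. At the transition state the labelled atoms bear about as much charge, signs aside, as at the reactant end of the path. Of every 100 steps computed alike whose labelled atoms bear about as much charge, signs aside, at the transition state, acetonitrile in the conductor-like model lowers the barrier in 51, leaves it about the same in 33 and raises it in 16: this step is one of the 51 with the lower barrier; in SMD acetonitrile leaves this step's barrier about the same.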